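`c1c(cc[c:10](-[n:9]2[c:6](-[c:2]3[c:3]([F:8])ccc[c:4]3[F:5])[c:7](nc2Cl)[Cl:1])c1)OC(F)(F)F`

The part that moves is the bond C2-C6 of `c1c(cc[c:10](-[n:9]2[c:6](-[c:2]3[c:3]([F:8])ccc[c:4]3[F:5])[c:7](nc2Cl)[Cl:1])c1)OC(F)(F)F`, which joins a fluorinated benzene ring to a chlorinated imidazole ring. The step is a biaryl-type turn through the plane. Around C2-C6, C3 bears a fluorine, C4 bears a fluorine, C7 bears a chlorine and N9 bears an aryl ring. The imidazole ring also holds a chlorine on the carbon between its nitrogens, and the ring at C10 ends in a trifluoromethoxy group at its far side. Behind structures and energies stands OrbMol v2 (a neural network potential). A full answer to this motion starts from what the drawing leaves open. How far does the benzene ring turn on its way across? Which of its edges passes which neighbour? How tight is the contact on each edge? Does the bond C2-C6 itself respond, and do the angles at C6 open? Does the ring on N9 stay still during the passage? What does the crossing cost, and do the two ends differ in energy?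

The geometry answers first. The twist about C2-C6 passes from about 60° in the first minimum to 6° at the saddle and to about 60° in the second minimum. The torsion angle C3-C2-C6-C7 measures 179° at the saddle point. At the transition state C3 faces N9 and C4 faces C7. On the edge where C3 faces N9, the closest contact at the transition state is F8···C10 at 2.46 Å. On the edge where C4 faces C7, the closest contact at the transition state is F5···Cl1 at 2.64 Å. C2-C6 measures 1.49 Å at the saddle, against 1.46 Å in the first minimum and 1.46 Å in the second minimum. The angle C2-C6-C7 runs from 132° in the first minimum to 133° in the transition state and to 132° in the second minimum. N9-C10 turns as well on the way. The potential imitates ωB97M-V with def2-TZVPD. The energies complete the answer. Barriers start from the starting minimum, as gas-phase electronic energy, except where stated. The passage costs a 22.1 kcal/mol barrier in electronic energy. One starting conformer underlies the barrier. The vibrational treatment gives 22.7 kcal/mol as the free energy of activation at 298 K (Grimme's treatment of low modes). The end lies at 0.1 kcal/mol in electronic energy against the start, which counts as level. In free energy at 298 K, end minus start is 0.0 kcal/mol. A turn in the opposite sense is equivalent in the drawing, as one ring is symmetric about the axis, and was not computed.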